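What could the forecaster see, and what was hidden? It saw the drawn structures, the list of bonds that change, the level and the medium. It saw no number of the calculation. I start from the same place.

The open chain is `C/[N:4]=[C:9](N)/[C:5](C)=[CH:8]\C`. I read it atom by atom. N4 carries a methyl group and is double-bonded to C9. C9 carries an amino group and is joined to C5. C5 carries a methyl group and is double-bonded to C8. C8 carries a methyl group and one hydrogen. The ring is `C[N:4]1[C:9](N)=[C:5](C)[C@H:8]1C`. One new link is needed. C8-N4 forms. That closes a ring of four atoms: N4, C9, C5, C8. C9-N4 drops to a single bond. C5-C8 drops to a single bond. C9-C5 rises to a double bond. I find no bond that breaks.

Now the forecaster's line of thought. The forecaster reasoned that closing such a chain into a four-membered ring should be costly. It reasoned that the methyl groups on N4, C8 and C5 would have to pass near one another as the ends twist, and that this would push the cost up. The forecaster argued that the amino group on C9 would make N4 reluctant to give up its double-bond character, and that this too would add to the barrier. The forecaster expected the ring to lie above the open chain in energy. From that it inferred that the transition state should look like the product. The forecaster pictured the two ends already close there, with the new bond still stretched beyond a finished single bond.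

I go to the geometry. How close are the two ends at the saddle point? The calculation gives C8-N4 at 2.06 Å at the transition state. For the finished ring it gives C8-N4 at 1.52 Å at the product end of the path.

Next, how the bonds share the change. One convention is needed: the bond orders are of Wiberg's kind, in the IAO basis and the charges are IAO charges, at B3LYP-D3(BJ)/def2-SVP. At the saddle point the calculation gives C8-N4 with a bond order of 0.52 at the transition state. Around the ring it gives C5-C8 with a bond order of 1.29, C9-C5 with a bond order of 1.36 and C9-N4 with a bond order of 1.34. By this count, C8-N4 has made 52% of its change in bond order. On the course of the path, the path has a single stage.

Then the charges at the two ends. On the carbon end the calculation gives -0.10 e on C8 at the reactant end of the path and 0.04 e on C8 at the transition state. On the nitrogen end it gives -0.37 e on N4 at the reactant end of the path and -0.33 e on N4 at the transition state.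

Now I need energies, and a convention for them: what follows is electronic energy at ωB97M-V/def2-TZVP on geometries from B3LYP-D3(BJ)/def2-SVP in the gas phase wherever nothing else is named, with each barrier counted from the minimum at the reactant end of the path. How high is the saddle point? The calculation gives a barrier of 48.1 kcal/mol in electronic energy above the minimum at the reactant end of the path at ωB97M-V/def2-TZVP//B3LYP-D3(BJ)/def2-SVP in the gas phase. Across the three methods, the same saddle point gives a barrier in electronic energy above the minimum at the reactant end of the path in the gas phase of 46.5 kcal/mol at B3LYP-D3(BJ)/def2-SVP, 49.9 kcal/mol at M06-2X/def2-TZVP and 48.1 kcal/mol at ωB97M-V/def2-TZVP. Where does the ring end up? The calculation gives a reaction energy of 18.0 kcal/mol in electronic energy between the minima at the two ends of the path at ωB97M-V/def2-TZVP//B3LYP-D3(BJ)/def2-SVP in the gas phase.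

Now the verdicts, one at a time. On the new bond: the blind forecast of 2.00 Å for C8-N4 at the transition state came out 0.06 Å too short, which counts as a hit. On the place of the saddle point along the path: the blind forecast that the transition state would be late does not hold: the saddle point is central. On the height: the blind forecast of 40.0 kcal/mol for the barrier in electronic energy above the minimum at the reactant end of the path at ωB97M-V/def2-TZVP//B3LYP-D3(BJ)/def2-SVP in the gas phase came out 8.1 kcal/mol too low.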